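Let us put the step on the board and read it before we talk about any number: `CCS/[CH:4]=[CH:5]/[CH:9]=[CH2:1].CO/[CH:6]=[CH:2]/C#N>>CCS[C@@H:4]1[CH:5]=[CH:9][CH2:1][C@@H:2](C#N)[C@@H:6]1OC`. On the left we have a chain of four carbons, C4, C5, C9 and C1, with a double bond between C4 and C5 and another between C9 and C1. An ethylthio group sits on C4, and C1 is a bare methylene end. The partner has a double bond between C6 and C2, with a methoxy group on C6 and a cyano group on C2. Both of its reacting carbons carry a group, and of the two chain ends only C4 does.

Tracing the labels through to the product, C1-C2 forms and C4-C6 forms, and a ring of six carbons closes. C9-C5 rises to a double bond. C1-C9 drops to a single bond, C5-C4 drops to a single bond, and C2-C6 drops to a single bond. As drawn, from left to right, this step is a Diels-Alder reaction. At the saddle point the reacting atoms form a ring of six atoms, and the shape is exo, with the cyano group as the reference group.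

What does the climb to that saddle point cost? Once we hold one number, what becomes of it when the same structures go to other levels, and when a continuum medium surrounds them?

For this whole discussion, energies are given in electronic energy at ωB97M-V/def2-TZVP//B3LYP-D3(BJ)/def2-SVP in the gas phase and a barrier is counted from the separated molecules, unless something else is named. On that footing, the calculation arrives at a barrier of 22.0 kcal/mol at ωB97M-V/def2-TZVP//B3LYP-D3(BJ)/def2-SVP in the gas phase, in electronic energy, above the separated molecules.

Now we keep the structures and change the level. On the geometries optimised at B3LYP-D3(BJ)/def2-SVP, the saddle point's and those of the minima on both sides, the barrier in electronic energy above the separated molecules in the gas phase comes to 16.3 kcal/mol at B3LYP-D3(BJ)/def2-SVP, 16.2 kcal/mol at B3LYP-D3(BJ)/6-31G(d), 20.5 kcal/mol at B3LYP-D3(BJ)/def2-TZVP, 22.1 kcal/mol at ωB97X-D/6-311+G(d,p) and 22.0 kcal/mol at ωB97M-V/def2-TZVP. Each of these can be held against the level that produced the geometries. We start with one change of setting on our board: in electronic energy in the gas phase, the change from B3LYP-D3(BJ)/def2-SVP to B3LYP-D3(BJ)/6-31G(d)//B3LYP-D3(BJ)/def2-SVP moves the barrier, counted from the separated molecules, by 0.1 kcal/mol: the two values count as about the same. Next on the board, in electronic energy in the gas phase, the change from B3LYP-D3(BJ)/def2-SVP to B3LYP-D3(BJ)/def2-TZVP//B3LYP-D3(BJ)/def2-SVP raises the barrier, counted from the separated molecules, by 4.2 kcal/mol. The remaining comparison runs the same way: in electronic energy in the gas phase, the change from B3LYP-D3(BJ)/def2-SVP to ωB97X-D/6-311+G(d,p)//B3LYP-D3(BJ)/def2-SVP raises the barrier, counted from the separated molecules, by 5.8 kcal/mol.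

The medium comes last. Here, going from the gas phase to a conductor-like polarizable continuum model of acetonitrile at B3LYP-D3(BJ)/def2-SVP, in electronic energy, raises the barrier, counted from the separated molecules, by 3.0 kcal/mol. With the second model, going from the gas phase to the SMD (solvation model based on density) continuum model of acetonitrile at B3LYP-D3(BJ)/def2-SVP, in electronic energy, raises the barrier, counted from the separated molecules, by 2.9 kcal/mol. Turning to the other solvent, going from the gas phase to a conductor-like polarizable continuum model of toluene at B3LYP-D3(BJ)/def2-SVP, in electronic energy, raises the barrier, counted from the separated molecules, by 1.6 kcal/mol. With the second model, going from the gas phase to the SMD (solvation model based on density) continuum model of toluene at B3LYP-D3(BJ)/def2-SVP, in electronic energy, raises the barrier, counted from the separated molecules, by 2.0 kcal/mol.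

Where does the step lead? It has a reaction energy of -28.8 kcal/mol at B3LYP-D3(BJ)/def2-SVP in the gas phase, in electronic energy, between the minima at the two ends of the path. It also has a reaction energy of -34.4 kcal/mol at ωB97M-V/def2-TZVP//B3LYP-D3(BJ)/def2-SVP in the gas phase, in electronic energy, between the minima at the two ends of the path.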